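`c1ccc(O[C@H:3]([CH2:1][CH:5]=[CH2:8])[CH:6]=[CH2:4])cc1>>c1ccc(O/[CH:3]=[CH:6]/[CH2:4][CH2:8][CH:5]=[CH2:1])cc1`

`Fc1ccc([C@H:3]([CH2:1][CH:5]=[CH2:8])[CH:6]=[CH2:4])cc1>>Fc1ccc(/[CH:3]=[CH:6]/[CH2:4][CH2:8][CH:5]=[CH2:1])cc1`

Each of the two reactions drawn here, read from left to right, is a Cope rearrangement.

The phenoxy member and the 4-fluorophenyl member share one reacting skeleton: an open chain of six carbons, running C8, C5, C1, C3, C6, C4, with a double bond at each end, C8-C5 and C6-C4. C1 is a methylene carbon; C3 carries one hydrogen and the varied group. In both reactions C8-C4 forms between the two terminal carbons and C1-C3, the central bond of the chain, breaks. C5-C1 and C3-C6 rise to double bonds, while C8-C5 and C6-C4 drop to single bonds. The one changed group stands directly on C3, an atom of the breaking bond. In the phenoxy member it is joined to C3 through its oxygen, which bears a benzene ring. In the 4-fluorophenyl member a ring carbon is joined to C3, and the fluorine occupies the ring position opposite that carbon. Each product is again a chain of six carbons, now running C3, C6, C4, C8, C5, C1. The varied group stands at one end, on the trans double bond C3-C6, and the terminal double bond C5-C1 closes the other end. The phenoxy member thus gives an enol ether, and the 4-fluorophenyl member an aryl-substituted diene.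

The geometries come from B3LYP-D3(BJ)/def2-SVP for both kinds of energy, the harmonic frequencies from the same level; both members' barriers are counted from the reactant at its lowest located minimum; the level B3LYP-D3(BJ)/def2-SVP and the gas phase apply to every barrier here; gaps of 1.0 kcal/mol or less are left uncalled; 298.15 K and 1 atm, ideal gas, are the conditions of the free energies.

The phenoxy member comes to a barrier of 31.8 kcal/mol in electronic energy, the 4-fluorophenyl member to one of 28.0 kcal/mol; between the two lies a gap of 3.8 kcal/mol, the 4-fluorophenyl member being the lower.

In free energy the calculation gives 32.6 kcal/mol for the phenoxy member and 29.0 kcal/mol for the 4-fluorophenyl member: the 4-fluorophenyl member has the lower barrier, by 3.6 kcal/mol.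

Between electronic energy and free energy the two barriers move by +0.8 kcal/mol (the phenoxy member) and +1.0 kcal/mol (the 4-fluorophenyl member); taken as the 4-fluorophenyl member's barrier less the phenoxy member's, the gap is -3.8 kcal/mol in electronic energy and -3.6 kcal/mol in free energy, a move of 0.2 kcal/mol.

With 249 pairs of 192 reactions of this class counted, the median size of a barrier's move is 0.7 kcal/mol, that of a gap's move 0.4 kcal/mol; 0.7 kcal/mol or less is the move of eight gaps in ten; of the 150 pairs whose gap is called in electronic energy, the order in free energy is the same in 139, the reverse in none and too close to call in 11; the count takes in this pair too.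

Where a further pair of the class comes in, the estimate of the gap in free energy is the gap in electronic energy, to within 0.7 kcal/mol in eight cases of ten; against a gap's 0.4 kcal/mol, a barrier's own median move is 0.7 kcal/mol: more, but not twice as much; none of these numbers says how accurate the harmonic treatment is.

The gap of this pair moves by 0.2 kcal/mol, which lies within the 0.7 kcal/mol that covers eight cases of ten; the order of the two holds, with the 4-fluorophenyl member the lower in electronic energy as in free energy.

How often such an estimate holds was counted on some computed cases of the class; for further cases it may hold less often.

With the geometries unchanged, a better level, ωB97M-V/def2-TZVP, gives electronic barriers of 39.0 kcal/mol for the phenoxy member and 35.6 kcal/mol for the 4-fluorophenyl member.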